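Which bonds have to be made in `FC(F)(F)c1ccc([N:8]=[N+:9]=[N-:3])cc1.c1coc(C[C:7]#[CH:5])n1>>FC(F)(F)c1ccc(-[n:8]2[n:9][n:3][c:7](Cc3ncco3)[cH:5]2)cc1`? N8-C5 and N3-C7 form, and these two new bonds join the two end nitrogen atoms of the azide to the two carbon atoms of the alkyne. N8 carries the aryl ring with the trifluoromethyl group, C5 carries a hydrogen, and C7 carries the methylene link to the oxazole ring. Which bonds have to be broken? Nothing is drawn as cut outright. N9-N3 and C5-C7 stay in place, each drawn as a multiple bond on the left and as a ring bond on the right. The product as drawn carries a new five-membered ring. The step drawn here, read from left to right, is a 1,3-dipolar cycloaddition of an azide to an alkyne.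

What has to be known ahead of any barrier? To begin with, where the geometries come from. The saddle point and the minima on both sides were optimised at B3LYP-D3(BJ)/def2-SVP in the gas phase, and every other level here is a single point on those geometries. What follows is electronic energy at B3LYP-D3(BJ)/def2-SVP in the gas phase, with each barrier counted from the separated molecules, wherever nothing else is named. Three questions stay open. How high is this saddle point at each level? What is the reaction energy at each level? How far does each barrier lie from the one at the geometry's own level?

The reference comes first: the geometry's own level gives a barrier that comes to 13.6 kcal/mol above the separated molecules, in electronic energy at B3LYP-D3(BJ)/def2-SVP in the gas phase. Keep the functional and change the basis set, and the calculation has a barrier that comes to 12.2 kcal/mol above the separated molecules, in electronic energy at B3LYP-D3(BJ)/6-31G(d)//B3LYP-D3(BJ)/def2-SVP in the gas phase. A second functional on that basis set yields a barrier that comes to 17.9 kcal/mol above the separated molecules, in electronic energy at M06-2X/6-31G(d)//B3LYP-D3(BJ)/def2-SVP in the gas phase. Its next basis set brings a barrier that comes to 19.7 kcal/mol above the separated molecules, in electronic energy at M06-2X/6-311+G(d,p)//B3LYP-D3(BJ)/def2-SVP in the gas phase. Its last basis set brings a barrier that comes to 22.3 kcal/mol above the separated molecules, in electronic energy at M06-2X/def2-TZVP//B3LYP-D3(BJ)/def2-SVP in the gas phase. That leaves one level, a third functional, and there the saddle point stands at a barrier that comes to 21.4 kcal/mol above the separated molecules, in electronic energy at ωB97X-D/def2-TZVP//B3LYP-D3(BJ)/def2-SVP in the gas phase.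

And the two ends of the path, taken in the same order of levels? The geometry's own level reports a reaction energy of -74.4 kcal/mol between the separate, relaxed molecules of the two sides, in electronic energy at B3LYP-D3(BJ)/def2-SVP in the gas phase. Its neighbour in basis set reports a reaction energy of -76.0 kcal/mol between the separate, relaxed molecules of the two sides, in electronic energy at B3LYP-D3(BJ)/6-31G(d)//B3LYP-D3(BJ)/def2-SVP in the gas phase. The second functional begins with a reaction energy of -79.3 kcal/mol between the separate, relaxed molecules of the two sides, in electronic energy at M06-2X/6-31G(d)//B3LYP-D3(BJ)/def2-SVP in the gas phase. Its next basis set brings a reaction energy of -73.2 kcal/mol between the separate, relaxed molecules of the two sides, in electronic energy at M06-2X/6-311+G(d,p)//B3LYP-D3(BJ)/def2-SVP in the gas phase. Its last brings a reaction energy of -70.6 kcal/mol between the separate, relaxed molecules of the two sides, in electronic energy at M06-2X/def2-TZVP//B3LYP-D3(BJ)/def2-SVP in the gas phase. The third functional closes the series with a reaction energy of -73.0 kcal/mol between the separate, relaxed molecules of the two sides, in electronic energy at ωB97X-D/def2-TZVP//B3LYP-D3(BJ)/def2-SVP in the gas phase.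

A sceptic still wants each barrier set against the reference, one level at a time. Take the neighbouring basis set: in electronic energy in the gas phase, the change from B3LYP-D3(BJ)/def2-SVP to B3LYP-D3(BJ)/6-31G(d)//B3LYP-D3(BJ)/def2-SVP lowers the barrier, counted from the separated molecules, by 1.4 kcal/mol. Turning to the second functional, in electronic energy in the gas phase, the change from B3LYP-D3(BJ)/def2-SVP to M06-2X/6-31G(d)//B3LYP-D3(BJ)/def2-SVP raises the barrier, counted from the separated molecules, by 4.3 kcal/mol. With its next basis set, in electronic energy in the gas phase, the change from B3LYP-D3(BJ)/def2-SVP to M06-2X/6-311+G(d,p)//B3LYP-D3(BJ)/def2-SVP raises the barrier, counted from the separated molecules, by 6.1 kcal/mol. With its last, in electronic energy in the gas phase, the change from B3LYP-D3(BJ)/def2-SVP to M06-2X/def2-TZVP//B3LYP-D3(BJ)/def2-SVP raises the barrier, counted from the separated molecules, by 8.7 kcal/mol. For the third functional, in electronic energy in the gas phase, the change from B3LYP-D3(BJ)/def2-SVP to ωB97X-D/def2-TZVP//B3LYP-D3(BJ)/def2-SVP raises the barrier, counted from the separated molecules, by 7.8 kcal/mol.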